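In `O=[N+]([O-])c1ccc([C:6]2=[CH:4][C@H:1]3[O:2][C:5](=O)[C@:3]2(Cl)[CH:10]=[CH:9]3)cc1>>O=[C:5]=[O:2].O=[N+]([O-])c1ccc(-[c:6]2[c:3](Cl)[cH:10][cH:9][cH:1][cH:4]2)cc1`, the groups on and next to the reacting atoms can be read straight off the drawing. C3 carries a chlorine atom, and its neighbour C6 carries a phenyl ring with a nitro group in the para position. C1 carries a hydrogen atom, as do its neighbours C4 and C9, and C5 carries a carbonyl oxygen. The reactant is one molecule. Its carbon ring runs through C1, C4, C6, C3, C10 and C9, with one double bond between C6 and C4 and another between C10 and C9. A short chain of O2 and C5 joins C1 to C3, and that chain with its carbonyl oxygen is a cyclic ester link. In the reaction this link comes away from the carbon ring: C3-C5 breaks, C1-O2 breaks, and O2-C5 rises to a double bond. C5 departs with both its oxygen atoms as carbon dioxide, a small molecule of its own. In the other product the carbon ring has become a benzene ring: C3 now bears the chlorine atom beside the nitrophenyl group on C6, and C1 bears its hydrogen as a plain ring atom.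

30 reactions that we have computed ourselves make up a card (a summary in numbers, counted over reactions of one class) of this reaction's class: each is, as drawn, a retro-Diels-Alder loss of carbon dioxide from the bicyclic adduct of a 2-pyrone and an alkyne; without exception they start from the adduct of a 2-pyrone with one group at position 3, and a terminal alkyne; they have 16 to 22 non-hydrogen atoms in all. At ωB97M-V/def2-TZVP//B3LYP-D3(BJ)/def2-SVP in the gas phase, all energies are electronic; a barrier counts from the minimum at the reactant end of the path. Half of the card's barriers lie under 18.9 kcal/mol, half over it; the middle eight tenths reach from 17.3 kcal/mol to 20.0 kcal/mol. On its own members, one left out at a time, the card's estimate errs by 0.7 kcal/mol on the mean and stays within two kcal/mol for 97% of them. The other members' median gives this reaction 18.9 kcal/mol. 17.7 kcal/mol is the barrier from this reaction's own calculation. Of the card's barriers eight in ten fill a range, and this one lies inside it. Estimate and calculation lie 1.2 kcal/mol apart, the estimate too high; on the mean the card errs by 0.7 kcal/mol, so this miss is the larger. At the saddle point, in eight of ten of the card's reactions C3-C5 measures between 1.76 Å and 1.84 Å; the card's estimate is 1.79 Å, the calculated length 1.80 Å; in eight of ten of the card's reactions C1-O2 measures between 1.86 Å and 1.92 Å; the card's estimate is 1.90 Å, the calculated length 1.88 Å.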